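One bond has to be made and one has to be broken in `Br[C:2]1=[CH:1][CH:3]=[CH:5][C@H:4]1[SiH3:7]>>Br[C@@:2]1([SiH3:7])[CH:4]=[CH:5][CH:3]=[CH:1]1`: Si7-C2 forms and Si7-C4 breaks. The step drawn here, read from left to right, is a [1,5]-sigmatropic shift of a silyl group around a cyclopentadiene ring. Look at what you have on the left. The ring has five carbon atoms, C4 carries the silyl group and one hydrogen, and C2 carries the bromine. On the right, C2 carries both the bromine and the silyl group, and C4 is a ring carbon with one hydrogen. What else has to change? Read the ring bond by bond. C4-C5 rises to a double bond, and C1-C3 rises to a double bond. C2-C1 drops to a single bond, and C3-C5 drops to a single bond.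

The saddle point between these structures and the minima on both sides were optimised at B3LYP-D3(BJ)/def2-SVP, and that is the level you start from. Every other level you meet today is a single point on those structures. You have two questions, then. How high is the barrier at each level, and how far does it differ from the level of the geometry? What is the reaction energy at each?

One convention comes ahead of any energy: unless something else is named, an energy here is an electronic energy at B3LYP-D3(BJ)/def2-SVP in the gas phase, and a barrier is counted from the reactant at its lowest located minimum. Getting from `[SiH3][C@@H]1C=CC=C1Br` to the saddle point takes a 17.6 kcal/mol barrier in electronic energy above the reactant at its lowest located minimum at B3LYP-D3(BJ)/def2-SVP in the gas phase. For the whole step to `[SiH3]C1(Br)C=CC=C1`, the calculation arrives at a reaction energy of 2.7 kcal/mol in electronic energy between the separate, relaxed molecules of the two sides at B3LYP-D3(BJ)/def2-SVP in the gas phase.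

Now hold the structures still. How high is the barrier now? You get an 18.0 kcal/mol barrier in electronic energy above the reactant at its lowest located minimum at B3LYP/6-31G(d)//B3LYP-D3(BJ)/def2-SVP in the gas phase. And the whole step? It comes with a reaction energy of 2.3 kcal/mol in electronic energy between the separate, relaxed molecules of the two sides at B3LYP/6-31G(d)//B3LYP-D3(BJ)/def2-SVP in the gas phase. How far is that barrier from your starting value? Going from B3LYP-D3(BJ)/def2-SVP to B3LYP/6-31G(d)//B3LYP-D3(BJ)/def2-SVP, in electronic energy in the gas phase, moves the barrier, counted from the reactant at its lowest located minimum, by 0.5 kcal/mol, which counts as about the same.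

One more round on those same structures. What does the barrier come to now? The calculation has a 15.8 kcal/mol barrier in electronic energy above the reactant at its lowest located minimum at ωB97M-V/def2-TZVP//B3LYP-D3(BJ)/def2-SVP in the gas phase. And the whole step? Here you find a reaction energy of 2.5 kcal/mol in electronic energy between the separate, relaxed molecules of the two sides at ωB97M-V/def2-TZVP//B3LYP-D3(BJ)/def2-SVP in the gas phase. How far does this barrier stand from your starting value? Going from B3LYP-D3(BJ)/def2-SVP to ωB97M-V/def2-TZVP//B3LYP-D3(BJ)/def2-SVP, in electronic energy in the gas phase, lowers the barrier, counted from the reactant at its lowest located minimum, by 1.8 kcal/mol.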